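Two bonds have to break in `N#C[C:2]1=[C:8](Cl)[C@H:1]2O[C@@H:3]1[CH:4]=[CH:7]2>>N#C[C:2]#[C:8]Cl.o1[cH:1][cH:7][cH:4][cH:3]1`: C1-C8 and C3-C2; atoms that stand apart in the reactant do not become bonded. Both bonds belong to the six-membered carbon ring C1, C7, C4, C3, C2, C8, and the oxygen atom bridges this ring between C1 and C3. C2 carries the cyano group and C8 the chlorine atom, and a double bond joins these two carbons. The other double bond of the reactant joins C4 and C7. With C1-C8 and C3-C2 broken, C2-C8 becomes the triple bond of the product that holds the cyano group and the chlorine atom. The five-membered ring of the furan holds C1, C7, C4, C3 and the oxygen atom: C1-C7 rises to a double bond, C4-C3 rises to a double bond, and C7-C4 drops to a single bond. The step drawn here, read from left to right, is a retro-Diels-Alder loss of an alkyne from a 7-oxanorbornadiene to a furan.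

The structures tell which bonds change, and they give no height for the saddle point between the two sides. The saddle point and the minima on both sides were optimised at B3LYP-D3(BJ)/def2-SVP, and each other level named below is a single point on those geometries. How high is the barrier at the level of the geometry? What do the single points give, and what reaction energy belongs to each level? The setting, unless another is named: electronic energy, B3LYP-D3(BJ)/def2-SVP, the gas phase; a barrier is measured from the reactant at its lowest located minimum. The optimised saddle point carries a barrier of 33.9 kcal/mol at B3LYP-D3(BJ)/def2-SVP in the gas phase, in electronic energy, above the reactant at its lowest located minimum.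

Now the single points, one name after another. Keeping the basis set of the geometry's level, the calculation yields a barrier of 33.6 kcal/mol at B3LYP/def2-SVP//B3LYP-D3(BJ)/def2-SVP in the gas phase, in electronic energy, above the reactant at its lowest located minimum. With a second basis set in its place, the energies on the same geometries come to a barrier of 35.0 kcal/mol at B3LYP/6-31G(d)//B3LYP-D3(BJ)/def2-SVP in the gas phase, in electronic energy, above the reactant at its lowest located minimum. Another functional, on the basis set of the geometry's level, gives a barrier of 40.0 kcal/mol at PBE0-D3(BJ)/def2-SVP//B3LYP-D3(BJ)/def2-SVP in the gas phase, in electronic energy, above the reactant at its lowest located minimum.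

Now the reaction energies, level by level. The level of the geometry assigns the step an 18.1 kcal/mol reaction energy at B3LYP-D3(BJ)/def2-SVP in the gas phase, in electronic energy, between the separate, relaxed molecules of the two sides. The first single point assigns it a 10.7 kcal/mol reaction energy at B3LYP/def2-SVP//B3LYP-D3(BJ)/def2-SVP in the gas phase, in electronic energy, between the separate, relaxed molecules of the two sides. The second basis set brings a 15.0 kcal/mol reaction energy at B3LYP/6-31G(d)//B3LYP-D3(BJ)/def2-SVP in the gas phase, in electronic energy, between the separate, relaxed molecules of the two sides. The other functional brings a 27.0 kcal/mol reaction energy at PBE0-D3(BJ)/def2-SVP//B3LYP-D3(BJ)/def2-SVP in the gas phase, in electronic energy, between the separate, relaxed molecules of the two sides.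

How far does each barrier stand from that of the geometry's own level? In the calculation, going from B3LYP-D3(BJ)/def2-SVP to B3LYP/def2-SVP//B3LYP-D3(BJ)/def2-SVP, in electronic energy in the gas phase, moves the barrier, counted from the reactant at its lowest located minimum, by 0.3 kcal/mol, which counts as about the same. For the other functional, going from B3LYP-D3(BJ)/def2-SVP to PBE0-D3(BJ)/def2-SVP//B3LYP-D3(BJ)/def2-SVP, in electronic energy in the gas phase, raises the barrier, counted from the reactant at its lowest located minimum, by 6.1 kcal/mol.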